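I start with the drawing: `O=[N+]([O-])c1ccc(/[CH:5]=[CH:9]/[O:7][CH2:6][CH:4]=[CH2:3])cc1>>O=[N+]([O-])c1ccc([C@H:5]([CH2:3][CH:4]=[CH2:6])[CH:9]=[O:7])cc1`. C5 carries the para-nitrophenyl ring and one hydrogen. C5 is double-bonded to C9. C9 carries one hydrogen and O7. O7 is joined to C6, a methylene. C6 is joined to C4, and C4 is double-bonded to C3, a methylene end. The nitro group stands para on the ring, away from the reacting atoms. The allyl part carries no substituent at all.

Now I read the product side. C5 has gained C3 as a neighbour. O7 has lost C6. One bond forms, C5-C3. One bond breaks, O7-C6. C9-O7 rises to a double bond, and C9 ends as an aldehyde carbon. C6-C4 rises to a double bond. C5-C9 drops to a single bond. C4-C3 drops to a single bond. The atoms C5, C9, O7, C6, C4 and C3 make up a ring of six atoms at the transition state.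

That list of bonds is common to both paths. The fork lies in the name. One path goes through a chair and ends at `[CH2:6]=[CH:4][CH2:3][C@H:5]([CH:9]=[O:7])c1ccc([N+](=O)[O-])cc1`. The other goes through a boat and ends at `[CH2:6]=[CH:4][CH2:3][C@@H:5]([CH:9]=[O:7])c1ccc([N+](=O)[O-])cc1`. I compare the two product drawings. They are mirror images, differing in the handedness at C5 and in nothing else. The hand drawn is arbitrary: the reactant is achiral, so each path gives both enantiomers. Chair and boat say how the six ring atoms lie at the saddle point, roughly as in those two forms of cyclohexane.

What could one expect from the structures alone? The forecaster pictured the aryl group on C5 pointing outward in the chair. The forecaster reasoned that the forming and breaking bonds would be staggered there. The forecaster expected that the two ends of the loop would eclipse in the boat, and that the aryl group would brush against the allyl chain. The forecaster judged that nothing in the structure would reward the boat. The forecaster thought that the nitro group would treat both paths alike. The forecaster expected that the chair path would have the lower barrier, and it guessed the size of the gap too.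

Now the energies. Unless something else is named, an energy here is an electronic energy at ωB97M-V/def2-TZVP on geometries from B3LYP-D3(BJ)/def2-SVP in the gas phase and a barrier is counted from the reactant at its lowest located minimum. The blind forecast that the chair path would have the lower barrier holds: the barrier in electronic energy above the reactant at its lowest located minimum at ωB97M-V/def2-TZVP//B3LYP-D3(BJ)/def2-SVP in the gas phase on the boat path, 36.1 kcal/mol, is higher than that on the chair path, 32.1 kcal/mol. On the size of the gap, the blind forecast of 5.0 kcal/mol for the gap by which the chair path would lie below the other, both barriers taken in electronic energy above the reactant at its lowest located minimum at ωB97M-V/def2-TZVP//B3LYP-D3(BJ)/def2-SVP in the gas phase, came out 1.0 kcal/mol too large, which counts as a hit.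

I set the two saddle points side by side and commit to the figure. In the calculation, the barrier in electronic energy above the reactant at its lowest located minimum at ωB97M-V/def2-TZVP//B3LYP-D3(BJ)/def2-SVP in the gas phase of the boat path lies 4.0 kcal/mol above that of the chair path. I write down the verdict on the pair: the chair path is favoured over the boat path, of the paths computed.

Next I go inside the two saddle points, one bond at a time. Charges are IAO charges and bond orders are Wiberg bond orders in the IAO basis, at B3LYP-D3(BJ)/def2-SVP. I take the breaking bond on the chair path: O7-C6 has covered 58% of the way to its product bond order at the chair transition state. I set it against the forming bond there. O7-C6 is further along than C5-C3 at the chair transition state. I do the same for the boat path: O7-C6 has covered 63% of the way to its product bond order at the boat transition state. Again I check the forming bond. At the boat transition state, C5-C3 is less advanced than O7-C6.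

Where do the saddle points stand between reactant and product? The transition state is central in both paths.

I still have the forming bond and the ring atoms to compare across the pair. The two paths are about the same in the share of its change in bond order that C5-C3 has made, the charge on C5, the charge on O7, the charge on C6 and the charge on C3, all at the transition state.

I move on to the far end of each path. Computed for the two products, the reaction energy in electronic energy between the reactant and the product, each at its lowest located minimum at ωB97M-V/def2-TZVP//B3LYP-D3(BJ)/def2-SVP in the gas phase on the chair path, -14.9 kcal/mol, and that on the boat path, -15.2 kcal/mol, are about the same. The small gap between these enantiomers can only come from the conformers computed.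

One check remains, on the same two saddle points. The calculation has a second pair of barriers: the barrier in electronic energy above the reactant at its lowest located minimum at B3LYP-D3(BJ)/def2-SVP in the gas phase on the chair path, 26.8 kcal/mol, is lower than that on the boat path, 30.0 kcal/mol.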